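The forecaster could see the two drawn structures, the list of bonds that change, the method and the medium. It could see no energy, no distance and no bond order from the calculation. What follows is how the case looks from a synthetic chemist's chair.

The starting material is `CCC1(C)N=C1N(C)C`, with labels `CN(C)[C:9]1=[N:2][C:4]1(C)[CH2:6]C`. It has a three-membered ring made of two carbons and one nitrogen. C9 carries the dimethylamino group and is drawn with a double bond to N2. C4 is the saturated ring carbon, and it carries a methyl group and an ethyl group. C6 is the methylene carbon of that ethyl group. The product is `C[CH2:6][C:9]1(N(C)C)[N:2]=[C:4]1C`. Here the ethyl group stands on C9, next to the dimethylamino group, and C4 keeps only its methyl group. The bond C4-C6 breaks and the bond C6-C9 forms. In the drawing C4-N2 rises to a double bond, and C9-N2 drops to a single bond. C4 and C9 are ring neighbours, so the ethyl group moves from one carbon to the carbon next door.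

The forecaster reasoned that the migrating carbon would have only a short arc to travel between two directly bonded carbons. It pictured a bridged arrangement, and it thought that C6 would be bound in part to both ring carbons. From that bridge over an ordinary carbon-carbon bond the forecaster inferred the lengths of both partial bonds, and it expected the breaking one to be the longer of the two. On the barrier, the forecaster argued that the amino group would leave C9 reluctant to accept an alkyl group arriving with its electron pair. The forecaster concluded that nothing would ease the cost of breaking a carbon-carbon single bond in a neutral closed-shell molecule. A thermal alkyl shift of this kind should therefore be costly, in the forecaster's view. As for the look of the transition state, the forecaster judged it to be central.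

Now the calculation, starting with the geometry of the saddle point. The optimised structure has a single imaginary frequency of 753i cm-1, which marks it as a true saddle point. The ethyl group starts from a C4-C6 distance of 1.53 Å at the reactant end of the path. For the new bond the optimised saddle point shows a C6-C9 distance of 2.35 Å at the transition state. On this new bond, the forecast of 1.95 Å for C6-C9 came out 0.40 Å too short. The old bond comes next, with a C4-C6 distance of 2.44 Å. The forecast of 2.05 Å for C4-C6 came out 0.39 Å too short.

Distances alone do not say how much bonding remains, and bond orders are the next thing to ask about. A word on definitions: the bond orders are of Wiberg's kind, in the IAO basis and the charges are IAO charges, at B3LYP-D3(BJ)/def2-SVP. At the saddle point C6 keeps a bond order of 0.18 for C4-C6 at the transition state and has a bond order of 0.21 for C6-C9. The two ring bonds to nitrogen show a bond order of 1.25 for C4-N2 and a bond order of 1.04 for C9-N2. The charge on the migrating carbon is -0.24 e on C6 at the reactant end of the path and -0.45 e on C6 at the transition state.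

How far has each bond come along its own change? For the bond being given up, C4-C6 stands at 83% of its change in bond order. For the bond being made, C6-C9 stands at 21% of its change in bond order. As an overall measure, the two forming and breaking bonds have made 52% of their change in bond order on average. Where the saddle point lies on the path: the blind forecast that the transition state would be central holds: this is a central transition state.

That leaves the energy. The convention is this: what follows is electronic energy at M06-2X/def2-TZVP on geometries from B3LYP-D3(BJ)/def2-SVP in the gas phase wherever nothing else is named, with each barrier counted from the minimum at the reactant end of the path. Between the two ends the calculation finds a 9.8 kcal/mol reaction energy in electronic energy between the minima at the two ends of the path at M06-2X/def2-TZVP//B3LYP-D3(BJ)/def2-SVP in the gas phase. The climb to the saddle point comes out as an 84.5 kcal/mol barrier in electronic energy above the minimum at the reactant end of the path at M06-2X/def2-TZVP//B3LYP-D3(BJ)/def2-SVP in the gas phase. Against that number, the blind forecast of 45.0 kcal/mol for the barrier in electronic energy above the minimum at the reactant end of the path at M06-2X/def2-TZVP//B3LYP-D3(BJ)/def2-SVP in the gas phase came out 39.5 kcal/mol too low.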